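In the reaction `O=[S:6]1(=O)[CH2:2][CH:9]=[CH:10][CH:3]=[C:7](C2CCCC2)[CH2:8]1>>O=[S:6]=O.C1CCC([C:7](/[CH:3]=[CH:10]\[CH:9]=[CH2:2])=[CH2:8])C1`, the bonds to be broken are C2-S6 and C8-S6, and no pair of atoms that is unbonded on the left is joined on the right. As drawn, from left to right, this step is a cheletropic loss of sulfur dioxide from a 2,7-dihydrothiepine 1,1-dioxide to a hexa-1,3,5-triene whose middle double bond is cis along the chain. The reactant is a seven-membered ring of one sulfur atom and six carbon atoms, with a cyclopentyl group as its one substituent on carbon. S6 carries two oxygen atoms, each by a double bond, and its ring partners are C2 and C8, both methylene carbons. C7, bonded to C8 in the ring, bears the cyclopentyl group, while C3, C9 and C10 each carry one hydrogen. One product is sulfur dioxide, S6 with its two oxygen atoms and no carbon partner. The other is an open chain of six carbons running C2, C9, C10, C3, C7, C8, with methylene ends at C2 and C8 and the cyclopentyl group on C7. C2-C9 rises to a double bond, C10-C3 rises to a double bond and C7-C8 rises to a double bond, while C9-C10 drops to a single bond and C3-C7 drops to a single bond. By reaction energy is meant the difference between the separate, relaxed molecules of the two sides; the two levels differ in how the energy is computed, not in the structures: the geometries are those of B3LYP-D3(BJ)/def2-SVP; all energies are electronic energies in the gas phase. The reaction energy of this step is 18.5 kcal/mol at B3LYP-D3(BJ)/def2-SVP, 24.2 kcal/mol at ωB97M-V/def2-TZVP; that is a shift of +5.7 kcal/mol. In this class, with 137 steps counted, the shift has a median of +7.2 kcal/mol, eight of ten from +5.3 kcal/mol to +8.6 kcal/mol; this step is among those counted and lies inside that span. With a further step of this class in hand, the estimate of the reaction energy at ωB97M-V/def2-TZVP is the value at B3LYP-D3(BJ)/def2-SVP plus 7.2 kcal/mol, allowing 1.9 kcal/mol, as far as that span reaches from the median; that margin is on the change of level alone. Applied to this step, the rule turns 18.5 kcal/mol into 25.7 kcal/mol (plus 7.2 kcal/mol), against 24.2 kcal/mol at ωB97M-V/def2-TZVP; the two values lie 1.5 kcal/mol apart, inside the margin.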